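`O=C1CO[CH2:3][CH2:7]1`

You have three bonds to settle in this step, H7-H3, C7-H7 and C3-H3, and here they stand as drawn: `O=C1CO[CH2:3][CH2:7]1>>[H][H].O=C1CO[CH:3]=[CH:7]1`. By its class are meant the steps of two public data sets, computed anew, that share its pattern of bonds formed, broken and changed in order between the same elements. What are you looking at on the left? One molecule, a saturated ring of five atoms: four carbons and one oxygen. Walk round it and you meet the ketone carbon with its carbonyl oxygen, then a methylene carbon, then the ring oxygen, then C3, then C7, and C7 is bonded back to the ketone carbon. Which atoms react? C3 and C7, the two neighbouring ring carbons. C3 carries the ring oxygen, C7 carries the ketone carbon, and each of the two bears a pair of hydrogens, one of them named: H3 on C3, H7 on C7. What happens to those named hydrogens? C3-H3 breaks, C7-H7 breaks, and H7-H3 forms between the two departing atoms. At the saddle point the reacting atoms C3, C7, H7 and H3 form a ring of four atoms. And what is new on the right? You have molecular hydrogen as a second molecule, and in the ring C7-C3 rises to a double bond. C3 now bears the ring oxygen and one hydrogen, and C7 bears the ketone carbon and one hydrogen. Does the ring of five atoms open? No: the ketone carbon, the methylene carbon and the ring oxygen stand on the right as they stand on the left. Geometries from B3LYP-D3(BJ)/def2-SVP; on them electronic energies in the gas phase, barriers from the minimum at the reactant end of the path. The barrier of this step: 99.5 kcal/mol at M06-2X/def2-TZVP; 99.1 kcal/mol at ωB97M-V/def2-TZVP; the move, -0.4 kcal/mol. That move has a median of -0.5 kcal/mol in its class (89 steps computed alike) and runs from -2.1 kcal/mol to +0.2 kcal/mol in eight of ten: this step lies inside that span. A small median move, -0.5 kcal/mol: what counts on a next step of this class computed alike is the allowance, 1.6 kcal/mol around the barrier at M06-2X/def2-TZVP with the median added: it held in eight of ten or more of these steps. For this step the sum is 99.0 kcal/mol and the barrier at ωB97M-V/def2-TZVP 99.1 kcal/mol: 0.1 kcal/mol apart, within the allowance; with nothing added the two barriers lie 0.4 kcal/mol apart; this step is one of the 89 steps counted.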